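`COc1ccc([C:1]2=[CH:5][C@@H:10]3[CH:8]=[CH:9][C@H:2]2[C:11](=O)[O:6]3)cc1>>O=[C:11]=[O:6].COc1ccc(-[c:1]2[cH:2][cH:9][cH:8][cH:10][cH:5]2)cc1`

`O=[C:11]1[C@H:2]2[CH:9]=[CH:8][C@@H:10]([O:6]1)[CH:5]=[CH:1]2>>O=[C:11]=[O:6].[cH:2]1[cH:9][cH:8][cH:10][cH:5][cH:1]1`

The two reactions drawn here belong to one class: read from left to right, each is a retro-Diels-Alder loss of carbon dioxide from the bicyclic adduct of a 2-pyrone and an alkyne.

Same in both: a bicyclic lactone with bridgeheads C2 and C10. Three bridges join these two atoms. One is C1 and C5, with a double bond between them; one is C9 and C8, also with a double bond; the third is C11 and O6, where C11 is the carbonyl carbon. The carbons C2, C1, C5, C10, C8 and C9 make a six-membered ring.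

The same two bonds break in both reactions, C2-C11 and C10-O6, and no bond forms between atoms that were unbonded. C11 and O6 leave with the carbonyl oxygen, and O6-C11 rises to a double bond. The six-membered carbon ring stays behind and is drawn as an aromatic ring, with C2-C9, C2-C1, C8-C10 and C10-C5 gaining double-bond character.

The one thing changed is the group on C1. The 4-methoxyphenyl member has a 4-methoxyphenyl group there, attached through an aryl ring carbon, with the methoxy group opposite that link. The hydrogen member has a hydrogen on C1. C1 is in neither breaking bond, but it is bonded directly to C2, which loses C2-C11, so the group sits next to a reacting atom.

Products: carbon dioxide from both, benzene from the hydrogen member, and from the 4-methoxyphenyl member a biphenyl that keeps its methoxy group.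

Either member's barrier starts from the reactant at its lowest located minimum; all barriers here are electronic energies from one level, B3LYP-D3(BJ)/def2-SVP; no structure is optimised anew in the solvent model: the geometries are the gas-phase ones; a gap is called only where it is larger than 1.0 kcal/mol.

In the gas phase, the 4-methoxyphenyl member has a barrier of 12.9 kcal/mol and the hydrogen member one of 13.9 kcal/mol, a gap of 1.0 kcal/mol: too close to call.

The barriers in a conductor-like polarizable continuum model of toluene are 12.3 kcal/mol for the 4-methoxyphenyl member and 13.4 kcal/mol for the hydrogen member: the two lie 1.1 kcal/mol apart, and the 4-methoxyphenyl member has the lower barrier.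

Set against the gas phase, the conductor-like model of toluene moves the 4-methoxyphenyl member's barrier by -0.6 kcal/mol and the hydrogen member's by -0.5 kcal/mol; taken as the hydrogen member's barrier less the 4-methoxyphenyl member's, the gap is +1.0 kcal/mol in the gas phase and +1.1 kcal/mol in the conductor-like model of toluene, a move of 0.1 kcal/mol.

Among 329 counted pairs that 247 reactions of the class form, a single barrier moves by a median of 0.5 kcal/mol, the gap of a pair by a median of 0.2 kcal/mol, signs left aside; eight of ten gaps stay within 0.4 kcal/mol; of the 129 pairs with a called gap in the gas phase the order is the same in the conductor-like model of toluene for 115, the other way round for none and too close to call for 14; this pair is one of those counted.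

If a further pair of this class is in question, take the gap in the gas phase as the estimate of the gap in the conductor-like model of toluene, usually to within 0.4 kcal/mol; a barrier by itself moves by 0.5 kcal/mol in the median, at least twice as far as a gap (0.2 kcal/mol); none of these numbers says how accurate the continuum model is.

For this pair the gap's move is 0.1 kcal/mol: within the 0.4 kcal/mol that covers eight cases of ten; in the gas phase the two are too close to call; in the conductor-like model of toluene the 4-methoxyphenyl member has the lower barrier.

How often such an estimate holds was counted on some computed cases of the class; for further cases it may hold less often.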